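What bonds change in the step `C[C:4]#[N+:7][C-:8](CC#N)[CH:5]=[C:3](C)[CH3:9]>>C/[CH:4]=[N:7]/[C:8](CC#N)=[CH:5]\[C:3](C)=[CH2:9]`, and what does the calculation give for its barrier? The bond H9-C4 has to be made and the bond H9-C9 has to be broken. As drawn, from left to right, this step is a [1,6] shift of hydrogen from a methyl group, cis to the dipole on the far carbon of the vinyl group, to the nitrile carbon of a C-vinyl nitrile ylide, giving a 2-azatriene. In the reactant `C[C:4]#[N+:7][C-:8]([CH:5]=[C:3](C)[CH3:9])CC#N`, C4 carries a methyl group and a triple bond to N7, which bears the formal positive charge. N7 is joined to C8, the carbon with the formal negative charge, and C8 carries a cyanomethyl group and C5. C5 bears one hydrogen and a double bond to C3, and C3 carries two methyl groups, one of which is C9 with H9 on it. In the product `[CH2:9]=[C:3](C)/[CH:5]=[C:8](CC#N)\[N:7]=[CH:4]\C`, which has no formal charges, C4 bears the former H9 beside its methyl group and has a double bond to N7. C5-C8 rises to a double bond, C3-C5 drops to a single bond, and C9-C3 rises to a double bond, which leaves C9 a methylene end. Geometries from B3LYP-D3(BJ)/def2-SVP; on them electronic energies in the gas phase, barriers from the reactant at its lowest located minimum. 11.9 kcal/mol at B3LYP/def2-SVP, 11.0 kcal/mol at B3LYP-D3(BJ)/def2-SVP: this step's barrier moves by -0.9 kcal/mol between the two. The median move among 166 steps of its class computed alike is -1.9 kcal/mol; between -3.2 kcal/mol and -0.7 kcal/mol fall eight of ten moves: this step lies inside that span. What carries over to a next step computed alike is the barrier at B3LYP/def2-SVP plus the class's median, with an allowance of 1.3 kcal/mol, as an estimate of the barrier at B3LYP-D3(BJ)/def2-SVP: of the steps counted, eight of ten or more bear that out. With no median added, this step's two barriers, 11.9 kcal/mol and 11.0 kcal/mol, are 0.9 kcal/mol apart; the class's median added gives a sum of 10.0 kcal/mol, 1.0 kcal/mol away: within the allowance; on this step the median added makes the miss larger, not smaller. This step is itself among the 166 steps counted.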